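Bonds to make and break in `O=[N+]([O-])c1ccc(/[CH:5]=[CH:6]/[CH2:2][B:7]2OCCO2)cc1>>O=[N+]([O-])c1ccc([C@@H:5]([CH:6]=[CH2:2])[B:7]2OCCO2)cc1`: B7-C5 and B7-C2.

The step drawn here, read from left to right, is a 1,3-borotropic shift of an allylboron compound.

Left side: a benzene ring with two substituents on opposite ring carbons. One is a nitro group, which carries the formal charges of the molecule, plus on nitrogen and minus on one oxygen; the molecule as a whole is neutral. The other substituent is a three-carbon chain, C5, C6, C2, joined to the ring through C5. C5 bears one hydrogen and is double-bonded to C6, drawn as the trans alkene. C6 bears one hydrogen and is single-bonded to C2. C2 is a methylene carbon with two hydrogens, and its remaining bond goes to B7. B7 is part of a five-membered ring of boron, two oxygens and two methylene carbons. It has three bonds, two to the ring oxygens and one to C2, and no formal charge.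

Now the changes. B7-C5 forms at the end of the chain that carries the benzene ring, and B7-C2 breaks at the other end. C2-C6 rises to a double bond, and C6-C5 drops to a single bond. The hydrogens stay where they are drawn: one on C5, one on C6, two on C2. The nitro group, the benzene ring and the five-membered boron ring have no bond among the changes.

New in the product: C5 bears the benzene ring, one hydrogen, B7 and C6, four different groups. That carbon is a stereocentre, drawn as one configuration; the reactant has none. C2 is a terminal methylene end, double-bonded to C6 and free of boron.

In this class one molecule passes through the saddle point; level, geometries and harmonic frequencies: B3LYP-D3(BJ)/def2-SVP; an ideal gas, 298.15 K, 1 atm; barriers count from the reactant at its lowest located minimum.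

From electronic to Gibbs free energy a barrier adds three changes: zero-point energy, thermal enthalpy, and entropy times minus the temperature.

The barrier goes from 41.6 kcal/mol in electronic energy to 43.7 kcal/mol in free energy: by +2.1 kcal/mol.

By itself the entropy term is +3.7 kcal/mol: on one molecule's way to the saddle point, translation and nearly all rotation stay as they were.

Four in five of 131 counted reactions of the class show a correction from +1.4 kcal/mol to +4.1 kcal/mol, median +2.8 kcal/mol; here it lies inside that range.

A margin of 1.4 kcal/mol around the electronic barrier plus 2.8 kcal/mol took in at least four in five of these reactions: keep it for a further reaction.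

For this reaction the sum is 44.4 kcal/mol, the computed barrier 43.7 kcal/mol: a gap of 0.7 kcal/mol, inside the margin.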